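Before anything moves, take stock of what sits on the reacting atoms. Here is the reaction as drawn: `C[Si](C)(C)C[C:6]1=[N:8][C@H:3](C)[CH2:4]1>>C[Si](C)(C)C[C:6](=[CH2:4])/[N:8]=[CH:3]\C`. What does each reacting atom carry? C3 bears a methyl group and one hydrogen, and it is the stereocentre of the reactant. C4 is a methylene, with two hydrogens and no other substituent. C6 carries the trimethylsilylmethyl group: a methylene joins C6 to the silicon, and that silicon bears three methyl groups. So the silicon sits next to a carbon that is bonded to C6, and it is bonded to no reacting atom itself. And N8? It carries no substituent at all, and its bonds go to C3 and C6 alone.

Now read the two molecules. The reactant has a four-membered ring made of C3, C4, C6 and N8, with a double bond between C6 and N8. The product has no ring: it is an open chain in which C4, C6, N8 and C3 stand in that order, with double bonds at both ends of the chain. As drawn, from left to right, this step is a four-electron ring opening of a 1-azetine.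

Let us walk through the step, then. Which bond breaks? C4-C3 breaks, and that is the one bond lost, which opens the ring. Does any bond form between atoms that were apart? No: the other changes all lie along bonds already there. C4-C6 rises to a double bond. N8-C3 rises to a double bond. C6-N8 drops to a single bond.

Where do the groups end up? Each stays on the atom that bore it. The methyl group and the hydrogen remain on C3, which is now a doubly bonded carbon at one end of the chain and no longer a stereocentre. The two hydrogens remain on C4, which becomes the terminal methylene at the other end. The trimethylsilylmethyl group remains on C6, which now stands inside the chain, between C4 and N8. N8 stays free of substituents, and no bond to any of these groups appears on the list of changes.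

A bond's progress is the share made of its change in Wiberg bond order from end to end of the path; the energies, electronic, in the gas phase, at B3LYP-D3(BJ)/def2-SVP, count from the minimum at the reactant end of the path. The step has a barrier of 38.0 kcal/mol and a reaction energy of -3.6 kcal/mol. The saddle point in numbers: C4-C3 2.16 Å (bond order 0.55). 46%: so far the breaking bond has come at the saddle point; over 284 steps of the class, computed alike, the median is 46%, and the middle eight tenths run from 44% to 50%: this step lies inside that span. These steps split at their median reaction energy, -6.2 kcal/mol: the more downhill half has its saddle points at a median of 45%, the other half at 47%: in this class the bonds have come less far at the saddle points of the more downhill steps; this step is of the less downhill half. Three classes, computed alike and ordered by their median reaction energies, each with that median and, behind it, the median of how far the bonds have come at its saddle points: 45 steps of the kind an addition of a singlet carbene to an alkyne (a cyclopropene forms): -66.8 kcal/mol, 26%; 94 steps of the kind a six-electron ring closure of a dienylketene to a cyclohexa-2,4-dienone: -28.2 kcal/mol, 28%; this step's own class, 284 steps: -6.2 kcal/mol, 46%. A next step of this step's class has 4 points to allow for around the class's median: eight of ten or more of its steps keep within that; less far the more downhill that next step is.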